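`Fc1c(F)c(F)c([C+]([CH:8]=[CH2:3])[CH:4]=[CH2:1])c(F)c1F>>Fc1c(F)c(F)c(C2=[CH:4][CH2:1][CH2:3][CH+:8]2)c(F)c1F`

`CC(C)(C)[C+]([CH:8]=[CH2:3])[CH:4]=[CH2:1]>>CC(C)(C)C1=[CH:4][CH2:1][CH2:3][CH+:8]1`

Read from left to right, both reactions drawn here are of one class: each is a 4 pi electrocyclic ring closure of a pentadienyl cation.

The single change between the two structures is the group on the middle carbon of the cation: a pentafluorophenyl ring in the pentafluorophenyl member, a tert-butyl group in the tert-butyl member. The pentafluorophenyl group is a benzene ring with fluorine on all five free positions, bonded through its remaining ring carbon. The tert-butyl group is a carbon with three methyl groups, bonded through that central carbon. The rest of the two drawings is the same.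

Each reactant is an open chain of five carbons with the formal positive charge on the middle one, which is unlabelled. One vinyl arm on that carbon runs through C8 to the methylene end C3, and the other runs through C4 to the methylene end C1.

In both reactions, C3-C1 forms. C3-C8 drops to a single bond, and so does C4-C1. No bond breaks as drawn.

The changed group sits on the middle carbon, which forms no new bond to another atom and loses none. That carbon is next to C8 and C4, and the group's point of attachment is two bonds from each end of the new bond.

Each product is a cation with a five-membered carbon ring. Going round it: the carbon bearing the group, C4, C1, C3, C8. The drawn double bond joins the group's carbon to C4, and the formal positive charge stands on C8.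

The numbers compared are electronic energies at B3LYP-D3(BJ)/def2-SVP; no lower barrier is named where the two lie within 1.0 kcal/mol; both media are asked on one set of geometries, optimised in the gas phase; both members' barriers are counted from the reactant at its lowest located minimum.

The pentafluorophenyl member comes to a barrier of 9.4 kcal/mol in the gas phase, the tert-butyl member to one of 7.8 kcal/mol, a gap of 1.6 kcal/mol with the tert-butyl member as the lower.

In a conductor-like polarizable continuum model of acetonitrile, the pentafluorophenyl member has a barrier of 5.6 kcal/mol and the tert-butyl member one of 5.7 kcal/mol: 0.1 kcal/mol apart, and so too close to call.

Going from the gas phase to the conductor-like model of acetonitrile, the barrier of the pentafluorophenyl member moves by -3.8 kcal/mol, that of the tert-butyl member by -2.1 kcal/mol; the gap between the two, counted as the tert-butyl member's barrier less the pentafluorophenyl member's, changes from -1.6 kcal/mol to +0.1 kcal/mol, by 1.7 kcal/mol.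

With 44 pairs of 31 reactions of this class counted, by size, the median move is 2.4 kcal/mol for a barrier and 1.4 kcal/mol for a gap, and eight gaps of ten move by 2.2 kcal/mol or less; where the gap is called in the gas phase, in 39 pairs, the order holds in the conductor-like model of acetonitrile in 34, turns in none and is too close to call in 5; the count holds this pair too.

Turning to a further pair of the class, carry the gap over from the gas phase to the conductor-like model of acetonitrile unchanged and allow 2.2 kcal/mol, which covers eight cases of ten; against a gap's 1.4 kcal/mol, a barrier's own median move is 2.4 kcal/mol: more, but not twice as much; the 2.2 kcal/mol comes from the spread of the gaps' moves and holds nothing of the error of the continuum model.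

Worked on this pair: a move of 1.7 kcal/mol, within the 2.2 kcal/mol that eight of ten keep; the order of the two is called in the gas phase and too close to call in the conductor-like model of acetonitrile.

How often such an estimate holds was counted on some computed cases of the class; for further cases it may hold less often.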